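`Fc1cc(F)cc([C:4]2=[C:6](C(F)(F)F)[CH2:8][C:7](=[O:9])[CH2:2]2)c1>>[O+:9]#[C-:7].Fc1cc(F)cc([C:4](=[CH2:2])[C:6](C(F)(F)F)=[CH2:8])c1`

`FC(F)(F)[C:6]1=[C:4](c2ncco2)[CH2:2][C:7](=[O:9])[CH2:8]1>>[O+:9]#[C-:7].FC(F)(F)[C:6]([C:4](c1ncco1)=[CH2:2])=[CH2:8]`

One class holds both reactions shown: taken from left to right as drawn, either one is a cheletropic loss of carbon monoxide from a cyclic ketone to a diene.

The 3,5-difluorophenyl member and the oxazol-2-yl member share one framework on the left-hand side: a single molecule, a five-membered carbon ring with a ketone and a ring double bond, and a trifluoromethyl group on that double bond. The ketone carbon C7 carries O9 and stands between the methylene carbons C2 and C8. The ring double bond is C4-C6, and C6 carries the trifluoromethyl group.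

The right-hand side of each reaction has two molecules: carbon monoxide, made up of C7 and O9, and an open-chain diene with the carbon sequence C2, C4, C6, C8. Two bonds are gone, C2-C7 and C8-C7. C2-C4 and C6-C8 are single bonds on the left and double bonds on the right. C4-C6 is a double bond on the left and a single bond on the right. C7-O9 is a double bond on the left and a triple bond on the right.

The one changed group stands on C4. In the 3,5-difluorophenyl member it is a benzene ring with two fluorines. In the oxazol-2-yl member it is a five-membered ring with one oxygen and one nitrogen, joined through the carbon between them. On both sides of either reaction the group sits directly on C4, an atom whose bonds change: a ring carbon on the left, an inner carbon of the diene on the right.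

Either member's reaction energy is a difference between the separate, relaxed molecules of the two sides: right-hand side less left-hand side; lower means more negative or less positive, and a lower member is named only where the two differ by more than 1.0 kcal/mol; neither the kind of energy nor the medium changes: each number is an electronic reaction energy in the gas phase; structures are not part of the comparison: reactants and products are those optimised at B3LYP-D3(BJ)/def2-SVP for both levels.

At M06-2X/def2-TZVP the 3,5-difluorophenyl member shows a reaction energy of 23.6 kcal/mol, the oxazol-2-yl member one of 26.4 kcal/mol, so that the 3,5-difluorophenyl member lies 2.8 kcal/mol lower.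

For the reaction energy at ωB97M-V/def2-TZVP the calculation returns 25.3 kcal/mol for the 3,5-difluorophenyl member and 27.4 kcal/mol for the oxazol-2-yl member, so that the 3,5-difluorophenyl member lies 2.1 kcal/mol lower.

The difference, the oxazol-2-yl member's reaction energy less the 3,5-difluorophenyl member's, is itself a reaction energy: that of a formal exchange, the oxazol-2-yl member's reaction run forwards and the 3,5-difluorophenyl member's run backwards.

Between M06-2X/def2-TZVP and ωB97M-V/def2-TZVP the shifts in reaction energy are +1.7 kcal/mol for the 3,5-difluorophenyl member, +1.0 kcal/mol for the oxazol-2-yl member; the difference reads +2.8 kcal/mol at M06-2X/def2-TZVP and +2.1 kcal/mol at ωB97M-V/def2-TZVP and so changes by 0.7 kcal/mol.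

The count for this class covers 320 pairs built from 264 reactions: a reaction energy shifts by 1.8 kcal/mol in the median, a difference by 0.3 kcal/mol (sizes only); eight in ten differences change by 0.5 kcal/mol at most; 173 pairs can be ranked at M06-2X/def2-TZVP, and at ωB97M-V/def2-TZVP the ranking is unchanged in 154, reversed in none and lost, as too close, in 19; that count includes this pair.

For one more pair from the class, the difference at M06-2X/def2-TZVP serves as the estimate at ωB97M-V/def2-TZVP, to within 0.5 kcal/mol eight times out of ten; the lower member stays the lower in 154 of 173 pairs that can be ranked; one reaction energy alone shifts by 1.8 kcal/mol in the median, at least double the 0.3 kcal/mol of a difference; the 0.5 kcal/mol reflects how the differences scatter, not how accurate either level is.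

Held against that rule, this pair's difference changes by 0.7 kcal/mol, outside the rule's 0.5 kcal/mol; and the 3,5-difluorophenyl member keeps the lower reaction energy from M06-2X/def2-TZVP to ωB97M-V/def2-TZVP.

How often such an estimate holds was counted on some computed cases of the class; for further cases it may hold less often.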